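`CC(C)[C:8](C)=[O+:4][BH-:3](C)C`

Notes to self, reading this step from the drawing. C8 carries a methyl group and an isopropyl group, and it is drawn with a double bond to O4. O4 has a formal plus charge and a single bond to B3. B3 has a formal minus charge and carries two methyl groups and H3. So the reacting atoms make a chain: H3 on B3, B3 on O4, O4 on C8. The reaction as drawn: `CC(C)[C:8](C)=[O+:4][BH-:3](C)C>>CC(C)[C@@H:8](C)[O:4][B:3](C)C`

The step drawn here, read from left to right, is a hydride shift from boron to carbon in the Lewis adduct of a borane and a carbonyl compound.

Comparing the two sides: H3 has left B3 and sits on C8. H3-C8 forms and B3-H3 breaks in the same step. C8-O4 drops to a single bond in the drawing. The formal charges on O4 and B3 are gone on the right, where B3 holds two methyl groups and O4 and nothing else. C8 on the right holds four different groups (methyl, isopropyl, H3 and O4), and the drawing gives it one definite sense as a stereocentre. B3 and C8 are bonded to O4 on both sides of the arrow, so H3 moves between the two neighbours of O4. The methyl groups and the isopropyl group stay bonded to the same atoms throughout.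

None of that gives an energy, so the calculation takes over from here. The level is B3LYP-D3(BJ)/def2-SVP in the gas phase and the energies are given in electronic energy, unless something else is named; a barrier is counted from the minimum at the reactant end of the path. By bond order is meant the Wiberg bond order in the IAO basis.

Along the path, watch H3 between B3 and C8: at 2% of the stretch of the path in which the bonds change the electronic energy at B3LYP-D3(BJ)/def2-SVP in the gas phase is 11.4 kcal/mol above the minimum at the reactant end of the path, with H3-C8 at 2.09 Å (bond order 0.05), B3-H3 at 1.24 Å (0.87).

Where does the transition state lie? The transition state comes at 14% of the stretch of the path in which the bonds change.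

How high is it? The climb comes out as a barrier of 11.9 kcal/mol in electronic energy above the minimum at the reactant end of the path at B3LYP-D3(BJ)/def2-SVP in the gas phase. Beside it stands a barrier of 10.7 kcal/mol in electronic energy above the minimum at the reactant end of the path at ωB97M-V/def2-TZVP//B3LYP-D3(BJ)/def2-SVP in the gas phase.

How much of the bond change has been made at that transition state? The two forming and breaking bonds have made 11% of their change in bond order at the transition state, on average: by that measure (under 40% early, over 60% late) it is early; where it lies on the way, in per cent of the stretch, is another measure.

Along the path the bonds change in one stage.

Back to H3, with B3 and C8 on either side: at 76% of the stretch of the path in which the bonds change the electronic energy at B3LYP-D3(BJ)/def2-SVP in the gas phase is 15.0 kcal/mol below the minimum at the reactant end of the path, with H3-C8 at 1.14 Å (bond order 0.80), B3-H3 at 1.77 Å (0.10).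

At 76% of that stretch the path is not yet at its end: the energy there lies 25.5 kcal/mol above the minimum at the product end of the path.

The step comes out at a reaction energy of -40.5 kcal/mol in electronic energy between the minima at the two ends of the path at B3LYP-D3(BJ)/def2-SVP in the gas phase.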